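Start with the drawing, and note which groups sit on or next to the reacting atoms: `C[C:8]1=[CH:10][CH2:5][C:11](c2ncco2)=[CH:2][CH2:7]1>>C[c:8]1[cH:10][cH:5][c:11](-c2ncco2)[cH:2][cH:7]1.[H][H]`. The step drawn here, read from left to right, is a loss of dihydrogen from a cyclohexa-1,4-diene to an arene. What do you see at the reacting carbons? C5 and C7 are the two methylene groups of the six-membered carbon ring of the diene. C5 has C11 as a neighbour, and C11 bears an oxazole ring, joined through the carbon that stands between its nitrogen and its oxygen. C7 has C8 as a neighbour, and C8 bears a methyl group. You can also read off that C10 and C2 each carry one hydrogen. Which bonds change? H5 leaves C5 and H7 leaves C7: H5-C5 breaks, C7-H7 breaks, and H5-H7 forms, which gives dihydrogen. In the ring of the arene, you find C5-C10, C5-C11, C8-C7 and C7-C2 gaining double-bond character, while C10-C8 and C2-C11, drawn double in the diene, give up part of theirs. Every structure stays as optimised in the gas phase; a solvent model changes the energy alone; every barrier here is an electronic energy at B3LYP-D3(BJ)/def2-SVP; as its zero a barrier has the reactant at its lowest located minimum. From a conductor-like polarizable continuum model of acetonitrile to the SMD (solvation model based on density) continuum model of acetonitrile this step's barrier goes from 47.0 kcal/mol to 47.4 kcal/mol, and the shift is +0.4 kcal/mol. In the class as counted, 117 steps, the shifts centre on a median of +0.3 kcal/mol, with eight of ten inside +0.2 kcal/mol to +0.3 kcal/mol; this step is one of the counted; it lies above that span. As for a further step of this class, the class's rule gives that step's barrier in the SMD model of acetonitrile as the one in the conductor-like model of acetonitrile plus 0.3 kcal/mol, in most cases within 0.1 kcal/mol, the farthest that the span runs from its median; the margin is on the shift alone, not on how true either model is. Taking this step as the case, 47.0 kcal/mol plus 0.3 kcal/mol is 47.3 kcal/mol; the calculation in the SMD model of acetonitrile gives 47.4 kcal/mol, and that leaves 0.1 kcal/mol, inside the margin; with nothing added the gap would be 0.4 kcal/mol; the margin goes by the span's longer side, so a step past the end that lies nearer the median may still be inside it.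

How often such an estimate holds was counted on some computed cases of the class; for further cases it may hold less often.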